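Student: Can you walk me through this step, atom by atom, from the two reactants to the ring?

Tutor: Gladly. Here is the reaction as drawn, with labels on the reacting atoms: `CCOC(=O)[C:9]#[N+:2][O-:4].FC(F)(F)[C:5]#[CH:1]>>CCOC(=O)[c:9]1[n:2][o:4][c:5](C(F)(F)F)[cH:1]1`. Start on the left with `CCOC(=O)[C:9]#[N+:2][O-:4]`. C9 carries the ethyl ester group and a triple bond to N2. N2 carries a formal positive charge and a single bond to O4, and O4 carries a formal negative charge. The partner is `[CH:1]#[C:5]C(F)(F)F`. Its triple bond joins C5 to C1: C5 carries the trifluoromethyl group, and C1 carries the one hydrogen.

As drawn, from left to right, this step is a 1,3-dipolar cycloaddition of a nitrile oxide to an alkyne.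

Now read across to the right. The product has a five-membered ring with nitrogen and oxygen as neighbours. Going round it we meet C9, N2, O4, C5 and C1, and then C9 again. The atoms C9, N2 and O4 make up a chain, and each end of that chain meets one end of the triple bond: C9 goes to C1, the carbon with the hydrogen, and O4 goes to C5, the carbon with the trifluoromethyl group. Two new bonds close the ring: C9-C1 forms, and O4-C5 forms. The ester group stays on C9, the trifluoromethyl group stays on C5, and C1 stands between them.

That is what the drawing tells us. To follow the path we need numbers, and two conventions come with them. Throughout, unless the sentence names something else, read every energy as electronic energy at B3LYP-D3(BJ)/def2-SVP in the gas phase and every barrier as measured from the complex of the two partners. For the bonds, the bond orders are of Wiberg's kind, in the IAO basis.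

Where on the path does the transition state lie? The transition state is reached at 22% of the stretch of the path in which the bonds change. At that place, look at the atom pairs C9-C1 and O4-C5: once 22% of the stretch of the path in which the bonds change lies behind, the electronic energy at B3LYP-D3(BJ)/def2-SVP in the gas phase has come to 11.3 kcal/mol above the complex of the two partners; C9-C1 measures 2.19 Å (bond order 0.27), O4-C5 measures 2.41 Å (0.17). The climb to the transition state comes out as an 11.3 kcal/mol barrier above the complex of the two partners, in electronic energy at B3LYP-D3(BJ)/def2-SVP in the gas phase. Beside it stands a 13.8 kcal/mol barrier above the complex of the two partners, in electronic energy at ωB97M-V/def2-TZVP//B3LYP-D3(BJ)/def2-SVP in the gas phase.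

How far have the two forming bonds come at this transition state? At the transition state the two forming bonds stand, on average, at 18% of their change in bond order; under 40% counts as early and over 60% as late, so it is early; the per cent of the stretch measures something else, the place on the way.

Do C9-C1 and O4-C5 change together or one after the other? Along the path C9-C1 changes before O4-C5. On the stretch itself, C9-C1 is half changed at 42% of the stretch of the path in which the bonds change, and O4-C5 is half changed at 58% of that stretch. Along the path the bonds change in one stage.

Now look once more at C9-C1 and O4-C5: once 97% of the stretch of the path in which the bonds change lies behind, the electronic energy at B3LYP-D3(BJ)/def2-SVP in the gas phase has come to 62.6 kcal/mol below the complex of the two partners; C9-C1 measures 1.47 Å (bond order 1.18), O4-C5 measures 1.49 Å (1.02). At 97% of that stretch the path is not yet at its end: the energy there lies 16.9 kcal/mol above the minimum at the product end of the path. The calculation gives a reaction energy that comes to -79.5 kcal/mol between the minima at the two ends of the path, in electronic energy at B3LYP-D3(BJ)/def2-SVP in the gas phase.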